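`C[N+:1](C)([CH2:6][CH3:2])[CH-:9][c:8]1cccnc1`

Ylide step, notes for later. N1 carries the formal plus charge and four carbon groups: two methyl groups, an ethyl group bonded through C6, and C9. C9 carries the formal minus charge and one hydrogen, and it is bonded to C8 of a six-membered pyridine ring. The ring nitrogen is one ring carbon away from C8. In the ethyl group, C6 is the methylene carbon and C2 is the methyl end, with H2 as one of its three hydrogens. So the plus and the minus are on neighbouring atoms, N1 and C9, and H2 stands on C2, two bonds from N1.

The step as drawn: `C[N+:1](C)([CH2:6][CH3:2])[CH-:9][c:8]1cccnc1>>[CH2:2]=[CH2:6].C[N:1](C)[CH2:9][c:8]1cccnc1`. As drawn, from left to right, this step is an alpha',beta elimination of a free ammonium ylide over five centres, the ylide carbon taking the beta hydrogen, giving an alkene and a tertiary amine. Comparing the two sides, H2-C9 forms, H2-C2 breaks and C6-N1 breaks. C2-C6 rises to a double bond. The right-hand side is neutral throughout: N1 is the nitrogen of the tertiary amine, still holding its two methyl groups and C9, and C9 has become a methylene group between N1 and the ring. C2 and C6 end up as the alkene.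

Now the path. Unless something else is named, an energy here is an electronic energy at B3LYP-D3(BJ)/def2-SVP in the gas phase, and a barrier is counted from the minimum at the reactant end of the path. The bond orders are of Wiberg's kind, in the IAO basis. The atoms to watch are H2, C2 and C9, and the pair C6 and N1. 25% into the stretch of the path in which the bonds change, the electronic energy at B3LYP-D3(BJ)/def2-SVP in the gas phase stands at 7.9 kcal/mol above the minimum at the reactant end of the path; H2-C9 is 2.06 Å long (bond order 0.08), H2-C2 is 1.13 Å long (0.85), C6-N1 is 1.93 Å long (0.56).

How do C6-N1 and H2-C9 stand to each other in sequence along the path? Along the path C6-N1 changes before H2-C9. And the two bonds at H2, do they change together or one after the other? Along the path H2-C2 and H2-C9 change together. Along the path the bonds change in one stage.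

Where does the transition state lie? The transition state comes at 55% of the stretch of the path in which the bonds change. And how far have the bonds come there? Judged by how far the bond changes have come at the transition state, 40% on average (under 40% early, over 60% late), the transition state is central; the per cent of the stretch says where it lies on the way, which is another measure. Which stands further along at that point, C6-N1 or H2-C9? C6-N1 is further along than H2-C9 at the transition state. How high is the climb to it? The calculation puts it at a barrier of 9.7 kcal/mol in electronic energy above the minimum at the reactant end of the path at B3LYP-D3(BJ)/def2-SVP in the gas phase. Beside it stands a barrier of 18.9 kcal/mol in electronic energy above the minimum at the reactant end of the path at ωB97M-V/def2-TZVP//B3LYP-D3(BJ)/def2-SVP in the gas phase.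

Back to the three bonds, by label: H2-C9, H2-C2 and C6-N1. 99% into the stretch of the path in which the bonds change, the electronic energy at B3LYP-D3(BJ)/def2-SVP in the gas phase stands at 15.7 kcal/mol below the minimum at the reactant end of the path; H2-C9 is 1.11 Å long (bond order 0.88), H2-C2 is 2.14 Å long (0.03), C6-N1 is 2.48 Å long (0.07). At 99% of that stretch the path is not yet at its end: the energy there lies 13.7 kcal/mol above the minimum at the product end of the path. The step has a -29.4 kcal/mol reaction energy in electronic energy between the minima at the two ends of the path at B3LYP-D3(BJ)/def2-SVP in the gas phase.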